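What can be read off before any energy is named? Both reactions join the same nitrone, `C=[N+]([O-])CC`, to a terminal alkyne. The labelled reaction of the (methoxycarbonyl)methyl member is `CC[N+:5](=[CH2:6])[O-:4].COC(=O)CC[C:8]#[CH:2]>>CC[N:5]1[CH2:6][CH:2]=[C:8](CCC(=O)OC)[O:4]1`. The alkyne of the ethoxycarbonyl member is `[CH:2]#[C:8]CC(=O)OCC`, and its reacting atoms carry the same labels. In each drawing C6 is a methylene end and N5 bears the ethyl group. C2 bears only hydrogen, and C8 bears the chain. The new bonds are C6-C2 and O4-C8. In the drawn products the ring holds five atoms: N5, C6, C2, C8 and O4.

What differs? In the (methoxycarbonyl)methyl member two methylene groups stand between C8 and the ester carbonyl, and the ester is a methyl ester. In the ethoxycarbonyl member one methylene stands there, and the ester is an ethyl ester. The methylene bound to C8 is common to both; the change begins one atom beyond it.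

From the structures alone, what should that change do? The forecaster reasoned that the ester acts on the alkyne only through the saturated chain. It expected the shorter chain to leave the alkyne slightly more electron poor, and that should help the attack of C6 on C2. The forecaster concluded that the two barriers would be the same, with a small remainder in favour of the ethoxycarbonyl member.

Unless something else is named, barriers are counted from the separated molecules and given in electronic energy, in the gas phase, at ωB97M-V/def2-TZVP//B3LYP-D3(BJ)/def2-SVP. For the two barriers, the blind forecast that the two barriers would come out about the same does not hold: the barrier in electronic energy above the separated molecules at ωB97M-V/def2-TZVP//B3LYP-D3(BJ)/def2-SVP in the gas phase for the (methoxycarbonyl)methyl member, 10.0 kcal/mol, is higher than that for the ethoxycarbonyl member, 8.6 kcal/mol. On the size of the gap, the blind forecast of 0.4 kcal/mol for the gap between the two barriers in electronic energy above the separated molecules at ωB97M-V/def2-TZVP//B3LYP-D3(BJ)/def2-SVP in the gas phase came out 1.0 kcal/mol too small. Read from one member to the other, the barrier in electronic energy above the separated molecules at ωB97M-V/def2-TZVP//B3LYP-D3(BJ)/def2-SVP in the gas phase of the ethoxycarbonyl member lies 1.4 kcal/mol below that of the (methoxycarbonyl)methyl member.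

What has to be known next is what the two transition states look like. The chain stands on C8, and the bond to ask about is O4-C8, then C6-C2 at the terminal carbon. How much of each has been made at the transition state, in each member? By bond order is meant the Wiberg bond order in the IAO basis, at B3LYP-D3(BJ)/def2-SVP. The two members are about the same in the mean share of their change in bond order that the two forming bonds have made, the share of its change in bond order that C6-C2 has made, the share of its change in bond order that O4-C8 has made and the synchronicity, all at the transition state. And where on the path does the saddle point sit? The transition state is early in both members.

The remaining question is where the step ends: in the ring products `CCN1CC=C(CCC(=O)OC)O1` and `CCOC(=O)CC1=CCN(CC)O1`. What energy separates them from the starting molecules? The reaction energy in electronic energy between the separate, relaxed molecules of the two sides at ωB97M-V/def2-TZVP//B3LYP-D3(BJ)/def2-SVP in the gas phase for the ethoxycarbonyl member, -54.2 kcal/mol, is lower than that for the (methoxycarbonyl)methyl member, -52.7 kcal/mol.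

And with the method that supplied the geometries? The barrier in electronic energy above the separated molecules at B3LYP-D3(BJ)/def2-SVP in the gas phase for the (methoxycarbonyl)methyl member, 2.9 kcal/mol, and that for the ethoxycarbonyl member, 3.1 kcal/mol, are about the same.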